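Let us start with what the drawing shows. The first partner, `C[CH:8]=[N+:6]=[N-:9]`, carries a methyl group on C8, and C8 is joined to N6, which is joined to the terminal N9. The second partner, `CC(=O)[C:2]#[CH:4]`, has an acetyl group on C2, while C4 is the end of the alkyne that bears only hydrogen. In the product `CC(=O)[C:2]1=[CH:4][C@@H:8](C)[N:6]=[N:9]1` these five atoms make up the ring. C8-C4 forms and N9-C2 forms. C4-C2 drops to a double bond, and C8-N6 drops to a single bond.

What would one say without a computer? The forecaster reasoned that C8 is the nucleophilic end of the three-atom unit and that its methyl group makes it more nucleophilic still. It reasoned that the acetyl group makes C4 the electrophilic end of the alkyne. With the two ends paired in this way, the forecaster expected a low barrier. For the reaction energy it argued that two pi bonds are traded for two sigma bonds and, mistakenly, that the ring double bond gains conjugation with the acetyl group, a conjugation that the starting alkyne already has. The forecaster thought that the lost delocalisation of the three-atom unit would offset this only in part, so a strongly negative value was expected.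

Now we need a convention: energies are given in electronic energy at ωB97M-V/def2-TZVP//B3LYP-D3(BJ)/def2-SVP in the gas phase, unless something else is named, and a barrier is counted from the separated molecules. For this saddle point the calculation finds an 8.0 kcal/mol barrier in electronic energy above the separated molecules at ωB97M-V/def2-TZVP//B3LYP-D3(BJ)/def2-SVP in the gas phase. On the height of the climb, the blind forecast of 9.0 kcal/mol for the barrier in electronic energy above the separated molecules at ωB97M-V/def2-TZVP//B3LYP-D3(BJ)/def2-SVP in the gas phase lies 1.0 kcal/mol over the calculated value and counts as a hit. Across the whole step we get a reaction energy of -62.8 kcal/mol in electronic energy between the separate, relaxed molecules of the two sides at ωB97M-V/def2-TZVP//B3LYP-D3(BJ)/def2-SVP in the gas phase. The blind forecast of -54.0 kcal/mol for the reaction energy in electronic energy between the separate, relaxed molecules of the two sides at ωB97M-V/def2-TZVP//B3LYP-D3(BJ)/def2-SVP in the gas phase lies 8.8 kcal/mol over the calculated value.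

From where do we count? The two partners can form a complex on the way, and taking it as the zero gives a 12.6 kcal/mol barrier in electronic energy above the complex of the two partners at ωB97M-V/def2-TZVP//B3LYP-D3(BJ)/def2-SVP in the gas phase. At the geometry's own level, counted from the complex of the two partners the barrier in electronic energy at B3LYP-D3(BJ)/def2-SVP in the gas phase is 6.7 kcal/mol higher than counted from the separated molecules. The depth of the complex is no sharp number here: in a double-zeta basis close partners borrow each other's basis functions, and that lowers both the complex and the transition state by a few kcal/mol against the separated molecules.

Next we keep the geometries and change the level: with the saddle point and the minima on both sides kept as optimised at B3LYP-D3(BJ)/def2-SVP, the barrier in electronic energy above the separated molecules in the gas phase comes to 4.4 kcal/mol at B3LYP-D3(BJ)/def2-SVP, 8.7 kcal/mol at B3LYP/6-31G(d), 3.0 kcal/mol at B3LYP-D3(BJ)/6-31G(d), 4.5 kcal/mol at PBE0-D3(BJ)/def2-TZVP and 8.0 kcal/mol at ωB97M-V/def2-TZVP. Set against the geometry's own level, in electronic energy in the gas phase, the change from B3LYP-D3(BJ)/def2-SVP to B3LYP/6-31G(d)//B3LYP-D3(BJ)/def2-SVP raises the barrier, counted from the separated molecules, by 4.3 kcal/mol. With the correction put back, in electronic energy in the gas phase, the change from B3LYP-D3(BJ)/def2-SVP to B3LYP-D3(BJ)/6-31G(d)//B3LYP-D3(BJ)/def2-SVP lowers the barrier, counted from the separated molecules, by 1.4 kcal/mol. For the other functional, in electronic energy in the gas phase, the change from B3LYP-D3(BJ)/def2-SVP to PBE0-D3(BJ)/def2-TZVP//B3LYP-D3(BJ)/def2-SVP moves the barrier, counted from the separated molecules, by 0.1 kcal/mol, which counts as about the same.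

The surroundings come at the end of our list. For acetonitrile, going from the gas phase to the SMD (solvation model based on density) continuum model of acetonitrile at B3LYP-D3(BJ)/def2-SVP, in electronic energy, lowers the barrier, counted from the separated molecules, by 1.8 kcal/mol. For toluene, going from the gas phase to the SMD (solvation model based on density) continuum model of toluene at B3LYP-D3(BJ)/def2-SVP, in electronic energy, moves the barrier, counted from the separated molecules, by 0.8 kcal/mol, which counts as about the same.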